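`O=C[C:6]([CH:9]=[CH2:4])=[CH2:3].C1CC1[CH:8]=[S:7]`

Start with the groups on the reacting atoms, before anything else. In the diene, C6 carries a formyl group and is double-bonded to C3, a methylene end with no substituent. Beside it, C9 carries one hydrogen and is double-bonded to C4, the other methylene end. In the thiocarbonyl compound, C8 carries a cyclopropyl group and is double-bonded to sulfur, S7. So the cyclopropyl group stands directly on a reacting atom, and the formyl group stands one bond away from one.

Here is the step as drawn: `O=C[C:6]([CH:9]=[CH2:4])=[CH2:3].C1CC1[CH:8]=[S:7]>>O=C[C:6]1=[CH:9][CH2:4][S:7][C@@H:8](C2CC2)[CH2:3]1`. As drawn, from left to right, this step is a hetero-Diels-Alder reaction of a diene with a thiocarbonyl compound.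

What do you read across the arrow? C3-C8 forms and C4-S7 forms. C8-S7 drops to a single bond, C3-C6 drops to a single bond, C9-C4 drops to a single bond, and C6-C9 rises to a double bond. The product holds a six-membered ring of C3, C6, C9, C4, S7 and C8, with the formyl group on C6 and the cyclopropyl group on C8.

Three questions are open now. How high is the saddle point? Does "the barrier" stay one number when you change the method of the energy? And where does the step end?

Take the height. Unless the sentence names something else, read every energy as electronic energy at ωB97M-V/def2-TZVP on geometries from B3LYP-D3(BJ)/def2-SVP in the gas phase and every barrier as measured from the separated molecules. The transition state computed for this step is the exo one. For this step the calculation gives a barrier of 10.5 kcal/mol at ωB97M-V/def2-TZVP//B3LYP-D3(BJ)/def2-SVP in the gas phase, in electronic energy, above the separated molecules.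

Now keep the geometries and change only the energy method. Side by side, keeping the structures of the saddle point and of the minima on both sides as B3LYP-D3(BJ)/def2-SVP gave them, the barrier in electronic energy above the separated molecules in the gas phase is 4.7 kcal/mol at B3LYP-D3(BJ)/def2-SVP, 14.5 kcal/mol at B3LYP/6-31G(d), 5.3 kcal/mol at B3LYP-D3(BJ)/6-31G(d), 10.0 kcal/mol at M06-2X/def2-TZVP and 10.5 kcal/mol at ωB97M-V/def2-TZVP.

How does each compare with the level that produced the geometries? Take three of them in turn. From B3LYP-D3(BJ)/def2-SVP to B3LYP/6-31G(d)//B3LYP-D3(BJ)/def2-SVP the barrier, counted from the separated molecules, rises by 9.8 kcal/mol; both barriers are in electronic energy in the gas phase. Next comes the second comparison: from B3LYP-D3(BJ)/def2-SVP to B3LYP-D3(BJ)/6-31G(d)//B3LYP-D3(BJ)/def2-SVP the barrier, counted from the separated molecules, moves by 0.6 kcal/mol: the two values count as about the same; both barriers are in electronic energy in the gas phase. The third one reads across to a different functional and basis set: from B3LYP-D3(BJ)/def2-SVP to M06-2X/def2-TZVP//B3LYP-D3(BJ)/def2-SVP the barrier, counted from the separated molecules, rises by 5.3 kcal/mol; both barriers are in electronic energy in the gas phase.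

And where does the step lead? The step has a reaction energy of -35.7 kcal/mol at B3LYP-D3(BJ)/def2-SVP in the gas phase, in electronic energy, between the minima at the two ends of the path. The step also has a reaction energy of -39.4 kcal/mol at ωB97M-V/def2-TZVP//B3LYP-D3(BJ)/def2-SVP in the gas phase, in electronic energy, between the minima at the two ends of the path.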